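Let us start from what the forecaster could see: the drawn structures, the list of bonds that change, and the kind of number asked for. It could see no length, no bond order and no energy from the calculation. On the board we have `C[C:1](C)=[N:8][CH2:6]C.[O:2]=[CH2:3]>>C[C:1](C)([N:8]1[O:2][CH2:3]1)[CH2:6]C`, and partner A is `C[CH2:6][N:8]=[C:1](C)C`, which bears C1, C6 and N8, and partner B is `[CH2:3]=[O:2]`, which bears O2 and C3. Reading the drawing, C6-N8 breaks and C1-C6 forms, so the ethyl group moves from nitrogen to the neighbouring carbon. In the same step C3-N8 forms and N8-O2 forms, which gives the three-membered ring of the product `CCC(C)(C)N1CO1`.

Now the forecast itself. The forecaster reasoned that one transition state would have to carry all four of these changes at once. It thought of the ethyl group as a poor migrating group, and it expected its bond to nitrogen to be stretched a long way before C1 could take the carbon up. The forecaster pictured the nitrogen as taking on nitrene-like character in order to bind both atoms of the carbonyl, and it judged that such a state would lie high above the imine. In the forecaster's view the small carbonyl partner would offer no help, and closing a small ring in the same motion would add further cost. From this it expected a very high barrier. It also expected the breaking bond to be long while the ring bonds were still incomplete, with the new nitrogen-oxygen contact about as long as the stretched bond to the ethyl carbon. The overall geometry should then lie midway between the two ends of the path.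

We turn to the optimised saddle point, bond by bond. For the bond that lets the ethyl group go, the starting value is a C6-N8 distance of 1.45 Å at the reactant end of the path, and the saddle point has a C6-N8 distance of 1.83 Å at the transition state. On that stretch, the forecast of 2.05 Å for C6-N8 is 0.22 Å longer than the calculated value. The ring closure onto oxygen comes next on our board: the structure shows an N8-O2 distance of 2.18 Å, against an N8-O2 distance of 1.48 Å at the product end of the path. The blind forecast of 1.95 Å for N8-O2 at the transition state is 0.23 Å shorter than the calculated value. The two remaining contacts appear as a C1-C6 distance of 1.88 Å and a C3-N8 distance of 1.56 Å.

How far has each bond come? A word on definitions before we answer: by bond order is meant the Wiberg bond order in the IAO basis, by charge the IAO charge, at B3LYP-D3(BJ)/def2-SVP. With that in hand, C3-N8 stands at 77% of its change in bond order at the transition state, while N8-O2 stands at 25% of its change in bond order. For the migration pair, C1-C6 stands at 48% of its change in bond order and C6-N8 stands at 55% of its change in bond order. We also note that along the path C3-N8 changes before N8-O2. Across the set, on average the four forming and breaking bonds stand at 51% of their change in bond order at the transition state. As to where the saddle point lies between the two ends, the blind forecast that the transition state would be central holds: the saddle point is central.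

What remains is the height of the climb. Our convention: barriers are counted from the complex of the two partners; unless something else is named they are given in electronic energy, in the gas phase, at ωB97M-V/def2-TZVP//B3LYP-D3(BJ)/def2-SVP. The two minima are linked by a 27.4 kcal/mol reaction energy in electronic energy between the minima at the two ends of the path at ωB97M-V/def2-TZVP//B3LYP-D3(BJ)/def2-SVP in the gas phase. A second functional on the same structures yields a barrier in electronic energy above the complex of the two partners at M06-2X/def2-TZVP//B3LYP-D3(BJ)/def2-SVP in the gas phase that comes to 78.0 kcal/mol. The calculation finds a barrier in electronic energy above the complex of the two partners at ωB97M-V/def2-TZVP//B3LYP-D3(BJ)/def2-SVP in the gas phase that comes to 78.4 kcal/mol. Against that number, the blind forecast of 68.0 kcal/mol for the barrier in electronic energy above the complex of the two partners at ωB97M-V/def2-TZVP//B3LYP-D3(BJ)/def2-SVP in the gas phase lies 10.4 kcal/mol under the calculated value.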